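Notes to self on a single step. As drawn: `C1COC(/[CH:1]=[CH:4]\[O:8][CH2:9][C:7]#[CH:6])O1>>C1COC([C@H:1]([CH:6]=[C:7]=[CH2:9])[CH:4]=[O:8])O1`.

Groups at the reacting atoms. C1 is an alkene carbon with one hydrogen on it, and its other substituent is a dioxolane ring, tied on through the acetal carbon, the ring carbon that carries both ring oxygens. That ring has five members, two oxygens and three carbons. C4 is the other alkene carbon, with one hydrogen and O8 on it. The double bond between C1 and C4 is drawn Z, with the dioxolane ring and O8 on the same side. O8 is an ether oxygen, joined to C4 on one side and to C9 on the other. C9 is a methylene carbon linking O8 to the alkyne. C7 is the inner alkyne carbon and bears no hydrogen. C6 is the terminal alkyne carbon and bears one hydrogen.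

The step drawn here, read from left to right, is a propargyl Claisen-type [3,3]-sigmatropic rearrangement to an allene.

Now the bookkeeping, atom by atom. Two three-atom units are in play: C1, C4 and O8 on one side, C6, C7 and C9 on the other. C1-C6 forms, joining the alkene end to the alkyne end. O8-C9 breaks, cutting the ether on its propargyl side. The remaining drawn bonds in the chain shift to match. C4-O8 rises to a double bond, and C4, still with its one hydrogen, is now an aldehyde carbon. C1-C4 drops to a single bond. C9-C7 rises to a double bond. C7-C6 drops to a double bond.

Reading the product off from there: C9 is a terminal methylene, C7 is the middle carbon of an allene with double bonds to both neighbours, and C6 keeps its one hydrogen and carries the allene on C1. C1 now bears four different groups: its hydrogen, the dioxolane ring, the aldehyde through C4 and the allene through C6. It is drawn as a stereocentre with one definite configuration. The dioxolane ring comes through unchanged, still attached to C1 by its acetal carbon. At the saddle point the reacting atoms C1, C4, O8, C9, C7 and C6 form a ring of six atoms.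

Counted from the minimum at the reactant end of the path, the energies are electronic, at B3LYP-D3(BJ)/def2-SVP in the gas phase; how far a bond has come is measured by the share made of its change in Wiberg bond order from end to end of the path. The barrier comes to 25.5 kcal/mol, the reaction energy to -25.3 kcal/mol. The saddle point in numbers: C1-C6 2.20 Å (bond order 0.32) and O8-C9 1.78 Å (bond order 0.54). At the saddle point the two forming and breaking bonds have come 38% of their way on the mean; its class, 206 steps computed alike, has a median of 39%, with eight of ten from 35% to 40%: this step lies inside that span. Up to a reaction energy of -23.6 kcal/mol, their median, these steps make up the more downhill half, with saddle points at a median of 38%; the other half at 40%: in this class the bonds have come less far at the saddle points of the more downhill steps; this step is of the more downhill half. Beside two other classes computed alike, from the most downhill on, each with its median reaction energy and the median of how far the bonds have come at its saddle points: 69 steps of the kind a 1,3-dipolar cycloaddition of a nitrile oxide to a nitrile: -52.6 kcal/mol, 21%; this step's own class, 206 steps: -23.6 kcal/mol, 39%; 125 steps of the kind a retro-Diels-Alder loss of an alkene from a bicyclooctadiene to an arene: -4.9 kcal/mol, 51%. Eight of ten or more of the steps of this step's class keep within 4 points of its median; allow for as much on a next step of the class; less far the more downhill that next step is.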